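`CO[C:4](OC)=[C:6]=O.C[C:9]#[CH:5]>>CO[C:4]1(OC)[C:6](=O)[C:9](C)=[CH:5]1`

`CC(=O)OC[C:4](COC(C)=O)=[C:6]=O.C[C:9]#[CH:5]>>CC(=O)OC[C:4]1(COC(C)=O)[C:6](=O)[C:9](C)=[CH:5]1`

Each of the two reactions drawn here, read from left to right, is a [2+2] cycloaddition of a ketene with an alkyne to a cyclobutenone.

Same in both: the alkyne partner and the four atoms that react. The partner is propyne each time, with a methyl group on C9 and a hydrogen on C5, and C9-C5 is its triple bond. In the ketene, C4 is double-bonded to C6, and C6 is double-bonded to its oxygen, so C6 carries two double bonds and no other substituent. Two bonds form: C4-C5 and C6-C9. C4 joins the hydrogen-bearing alkyne carbon, and C6 joins the methyl-bearing one. No bond breaks outright in the drawing. C4-C6 drops to a single bond, and C9-C5, triple in propyne, stands as a double bond in the product.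

What changes is the pair of groups on C4, and nothing else. In the methoxy member, C4 carries two methoxy groups, each bound to C4 through oxygen. In the acetoxymethyl member, C4 carries two acetoxymethyl groups, each bound to C4 through a methylene carbon, with an acetoxy group on that methylene. The varied groups therefore sit directly on a reacting atom, one end of the new C4-C5 bond, and that atom is also bonded to C6.

Each product has a four-membered ring. Going round it: C4, C6, C9, C5, back to C4. C6 is now a ring ketone, C9 keeps the methyl group, C5 keeps its hydrogen, and C4 is the saturated ring carbon holding the two groups of its member.

The numbers compared are electronic energies at B3LYP-D3(BJ)/def2-SVP; a gap is called only where it is larger than 1.0 kcal/mol; one set of geometries, from the gas phase, serves both media; for either member a barrier is the height above the separated molecules.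

For the methoxy member the barrier in the gas phase is 9.5 kcal/mol, for the acetoxymethyl member it is 21.1 kcal/mol; the methoxy member's is the lower by 11.6 kcal/mol.

In a conductor-like polarizable continuum model of toluene the barrier is 9.3 kcal/mol for the methoxy member and 21.0 kcal/mol for the acetoxymethyl member: the two lie 11.7 kcal/mol apart, and the methoxy member has the lower barrier.

The barriers move by -0.2 kcal/mol for the methoxy member and by -0.1 kcal/mol for the acetoxymethyl member between the gas phase and the conductor-like model of toluene; with its sign, as the acetoxymethyl member's barrier less the methoxy member's, the gap reads +11.6 kcal/mol and then +11.7 kcal/mol: a move of 0.1 kcal/mol.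

Over 60 counted pairs, made of 53 reactions of this class, the sizes of the moves have these medians: 0.9 kcal/mol for a barrier, 0.3 kcal/mol for a gap; for eight of ten gaps the move is 0.8 kcal/mol or less; counted over the 50 pairs whose gap is called in the gas phase: the same order in the conductor-like model of toluene in 49, the other order in none, too close to call in 1; the count takes in this pair too.

When a further pair of the class is taken up, the gap in the gas phase stands for the gap in the conductor-like model of toluene, give or take 0.8 kcal/mol in eight cases of ten; a single barrier is another matter: its median move, 0.9 kcal/mol, is at least twice the gap's, 0.3 kcal/mol; the 0.8 kcal/mol comes from the spread of the gaps' moves and says nothing of the error of the continuum model.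

This pair's own move of the gap, 0.1 kcal/mol, lies within the 0.8 kcal/mol that covers eight cases of ten; the order of the two holds, with the methoxy member the lower in the gas phase as in the conductor-like model of toluene.

How often such an estimate holds was counted on some computed cases of the class; for further cases it may hold less often.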